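`O[C:2](O)=[O:9].C/[CH:8]=[CH:6]\N`

Given that C8-C2 and C6-O9 have to be made while C6-C8 and C2-O9 each drop to a single bond in `O[C:2](O)=[O:9].C/[CH:8]=[CH:6]\N>>C[CH:8]1[C:2](O)(O)[O:9][CH:6]1N`, how far apart do the barriers of this step lie between two kinds of calculation, and what does that allow for a next step of its class? In this step a carbon-carbon bond forms, a carbon-oxygen bond forms, a carbon-carbon double bond becomes a single bond and a carbon-oxygen double bond becomes a single bond; the steps of its class, steps that start from two molecules, taken from a public data set and computed anew, all share this pattern of bonds between the same elements. In the steps of one class the same bonds change and the same ones share an atom; the members have at most 10 non-hydrogen atoms. One reactant is carbonic acid: C2 carries two hydroxyl groups and is doubly bonded to O9, which bears nothing else. The other reactant is a three-carbon alkene with its double bond between C6 and C8. C6 carries an amino group and one hydrogen; C8 carries a methyl group and one hydrogen, and the drawing places the methyl and amino groups cis across C6-C8. Neither molecule carries a formal charge as drawn. At the saddle point the reacting atoms C2, O9, C6 and C8 make up a ring of four atoms. The product is an oxetane, a saturated ring of four atoms running C2, O9, C6, C8: O9 is now the ring oxygen, C2 bears the two hydroxyl groups, C6 the amino group and C8 the methyl group. Gas phase, electronic energies, barriers from the separated molecules; the geometries come from B3LYP-D3(BJ)/def2-SVP. This step's barrier reads 35.1 kcal/mol at B3LYP-D3(BJ)/def2-SVP and 33.4 kcal/mol at ωB97M-V/def2-TZVP, a move by -1.7 kcal/mol. The class's own record, 193 steps computed alike: a median move of +1.0 kcal/mol, eight of ten from -0.5 kcal/mol to +3.1 kcal/mol: this step lies under the lower end of that span. The class's median move, +1.0 kcal/mol, is smaller than the allowance, so it is the allowance that counts; the barrier at ωB97M-V/def2-TZVP of a next step computed alike is estimated by its barrier at B3LYP-D3(BJ)/def2-SVP with the class's median added, give or take 2.1 kcal/mol: in the class itself that held for eight of ten or more of the steps. With nothing added this step's barriers at B3LYP-D3(BJ)/def2-SVP and at ωB97M-V/def2-TZVP lie 1.7 kcal/mol apart; once the median is added the distance is 2.7 kcal/mol (the sum: 36.1 kcal/mol): outside the allowance; for this one step adding the median widens the miss. The 193 steps counted include this step.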